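`CN(C)C(=O)[CH:8]=[N+:1]=[N-:6].C[C:9]([N+](=O)[O-])=[CH2:5]`

The carbon C8 of the diazo compound `CN(C)C(=O)[CH:8]=[N+:1]=[N-:6]` carries one hydrogen and a dimethylamide group. The carbonyl carbon of that group is bonded directly to C8 and stands between it and the amide nitrogen, which bears two methyl groups. C8 is doubly bonded to N1, the central nitrogen of the diazo unit, and N1 is doubly bonded to the terminal nitrogen N6. As drawn, N1 bears a formal positive charge and N6 a formal negative charge. The partner is the alkene `C[C:9]([N+](=O)[O-])=[CH2:5]`, whose double bond joins the methylene carbon C5 to C9. C5 holds two hydrogens. C9 holds no hydrogen and carries a methyl group and a nitro group, the latter bonded to it through its nitrogen. In the reaction, C8-C5 forms and N6-C9 forms, so the diazo carbon joins the methylene end of the alkene and the terminal nitrogen joins its substituted end. In the same step, C8-N1 drops to a single bond and C5-C9 drops to a single bond. At the transition state the reacting atoms form a ring of five atoms, and the amide carbonyl group is turned s-trans to the reacting C8-N1 double bond. The product `CN(C)C(=O)[C@@H:8]1[CH2:5][C@:9](C)([N+](=O)[O-])[N:6]=[N:1]1` is a five-membered ring of three carbons and two nitrogens. Going round it, C8 is bonded to N1, N1 to N6 by a double bond, N6 to C9, C9 to C5, and C5 to C8. Neither N1 nor N6 bears a formal charge in the product. The dimethylamide group and the hydrogen remain on C8, which is now a ring carbon bonded to N1 and C5. The methyl and nitro groups remain on C9, which is bonded to N6 and C5 and carries no hydrogen. C5 is a ring methylene between these two substituted carbons, and both C8 and C9 are stereocentres in the product as drawn.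

A card of this reaction's class is counted over 55 reactions that we have computed ourselves, each with a path that joins its two ends; each is, as drawn, a 1,3-dipolar cycloaddition of a diazo compound to an alkene; all of them are computed here along the path that bonds the substituted carbon of the alkene to the nitrogen end of the dipole, pair a diazo compound with a 1,1-disubstituted alkene, and vary in the group on the diazo carbon and in the second group on the carbon that bears a methyl group. The level is ωB97M-V/def2-TZVP//B3LYP-D3(BJ)/def2-SVP in the gas phase, the energies are electronic, and a barrier counts from the separated molecules. On the card the middle eight tenths of the barriers run from 11.4 kcal/mol to 22.4 kcal/mol, around a median of 16.9 kcal/mol. Tried on its own members, each left out in turn, the median of the others misses the calculated barrier by 3.8 kcal/mol on the mean; 31% of these estimates lie within two kcal/mol. For this reaction the estimate, the median of the other members, is 16.9 kcal/mol. Its calculated barrier is 13.4 kcal/mol. That lies inside the span of the card's middle eight tenths. At 3.5 kcal/mol too high, the estimate's miss is about as large as the card's mean error of 3.8 kcal/mol. At the saddle point, for C8-C5 the card's middle eight tenths run from 2.11 Å to 2.24 Å, the card's estimate is 2.20 Å, the calculated length 2.12 Å; for N6-C9 the card's middle eight tenths run from 2.21 Å to 2.47 Å, the card's estimate is 2.32 Å, the calculated length 2.37 Å. The saddle point is early, judged by how far the bond changes have come.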